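Somebody who reads this step from the drawing alone has the structures, the bonds that change, the level and the medium to go on, and no number from the calculation. The step as drawn is `c1ccc([S@:1]([S:3][CH3:8])=[O:7])nc1>>[CH2:8]=[S:3].c1ccc([S:1][OH:7])nc1`. The step drawn here, read from left to right, is a syn elimination of a thiosulfinate over five centres, giving a thiocarbonyl compound and a sulfenic acid. On the left, S1 bears O7 and a pyridine ring at the carbon next to the ring nitrogen, and it is joined to S3, which carries the methyl carbon C8 with its hydrogen H8. On the right, C8 and S3 have left as one small molecule, while H8 has moved onto O7, which stays on S1. So H8-O7 forms, H8-C8 breaks and S3-S1 breaks. C8-S3 rises to a double bond, and S1-O7 drops to a single bond. The five atoms H8, C8, S3, S1 and O7 make up the ring of the transition state.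

The forecaster pictured O7 reaching over to take H8 from C8 while S3-S1 came apart. The forecaster reasoned that a weak, long sulfur-sulfur bond would make the step easier. The forecaster reasoned that a methyl hydrogen would be a poor acid and would make the step harder. The forecaster judged that a high-energy set of products would push the barrier up as well. The forecaster inferred a free-energy barrier from these opposing pulls. The forecaster expected H8-C8 to be stretched by the usual amount for a hydrogen moving from carbon to oxygen in a ring. The forecaster assumed that S3-S1 would lengthen clearly on the way to the transition state. The forecaster concluded that both bonds would be advanced and that the transition state would be central.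

Now the calculation, one bond at a time. Start with the bond that H8 leaves. The path begins with H8-C8 measuring 1.10 Å at the reactant end of the path and reaches H8-C8 measuring 1.41 Å at the transition state. The forecast of 1.38 Å for H8-C8 was 0.03 Å too short, which counts as a hit. Then the sulfur-sulfur bond: the optimised structures have S3-S1 measuring 2.21 Å at the reactant end of the path and S3-S1 measuring 2.60 Å at the transition state. The forecast of 2.62 Å for S3-S1 was 0.02 Å too long, which counts as a hit. On the oxygen side, the calculation has H8-O7 measuring 1.20 Å and H8-O7 measuring 0.99 Å at the product end of the path.

How far has each bond come? Charges are IAO charges and bond orders are Wiberg bond orders in the IAO basis, at B3LYP-D3(BJ)/def2-SVP. The bond order of H8-C8 at the transition state, 0.41, and that of S3-S1, 0.40, are about the same. Around the rest of the ring, the transition state has an H8-O7 bond order of 0.47 at the transition state, a C8-S3 bond order of 1.42 and an S1-O7 bond order of 1.08. On average the three forming and breaking bonds stand at 58% of their change in bond order, and H8-O7, H8-C8 and S3-S1 are about equally far along at the transition state. The blind forecast that the transition state would be central holds: this is a central transition state. Along the path the bonds change in one stage, and along the path H8-C8 and H8-O7 change together.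

Now the charges on the two atoms of the sulfur-oxygen unit. O7 has -0.81 e on O7 at the reactant end of the path and -0.65 e on O7 at the transition state. S1 has 0.96 e on S1 at the reactant end of the path and 0.71 e on S1 at the transition state.

That leaves the height of the climb. The level is ωB97M-V/def2-TZVP//B3LYP-D3(BJ)/def2-SVP in the gas phase and the energies are given in free energy (low modes after Grimme, 1 M), unless something else is named; a barrier is counted from the minimum at the reactant end of the path. Across the whole step the calculation arrives at an 18.6 kcal/mol reaction energy in free energy (low modes after Grimme, 1 M) between the minima at the two ends of the path at ωB97M-V/def2-TZVP//B3LYP-D3(BJ)/def2-SVP in the gas phase. Going from the gas phase to a conductor-like polarizable continuum model of acetonitrile at B3LYP-D3(BJ)/def2-SVP, in electronic energy, raises the barrier, counted from the reactant at its lowest located minimum, by 1.5 kcal/mol. On the geometries optimised at B3LYP-D3(BJ)/def2-SVP, the saddle point's and those of the minima on both sides, the barrier in free energy (low modes after Grimme, 1 M) above the minimum at the reactant end of the path in the gas phase comes to 13.7 kcal/mol at B3LYP-D3(BJ)/def2-SVP, 18.5 kcal/mol at B3LYP-D3(BJ)/6-31G(d), 21.9 kcal/mol at B3LYP-D3(BJ)/def2-TZVP, 23.1 kcal/mol at M06-2X/def2-TZVP and 25.2 kcal/mol at ωB97M-V/def2-TZVP. The blind forecast of 30.0 kcal/mol for the barrier in free energy (low modes after Grimme, 1 M) above the minimum at the reactant end of the path at ωB97M-V/def2-TZVP//B3LYP-D3(BJ)/def2-SVP in the gas phase was 4.8 kcal/mol too high.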